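Bonds first: in `C[C:5](=O)[NH:1][C@@H:9](C)[O:2]O>>[H]/[N:1]=[CH:9]\C.C[C:5](=O)[O:2]O` you have to make C5-O2 and break N1-C5 and C9-O2, and C9-N1 rises to a double bond. What is called its class here: steps of two public data sets, computed anew, whose bonds form, break and change in order between the same elements and in the same pattern as this one's.

What are you starting from? Read the single reactant from the left. A methyl group and a carbonyl oxygen sit on C5, so C5 is the carbon of an acetyl group. C5 is bonded to N1, which bears one hydrogen, so N1-C5 is an amide bond. N1 is also bonded to C9, a stereocentre as drawn. What does C9 carry besides N1? A hydrogen, a methyl group and O2. O2 belongs to a hydroperoxide group: it is bonded to an outer oxygen, and that oxygen bears a hydrogen. C9 therefore holds both the nitrogen and the peroxide oxygen, and C5 sits one bond away from N1.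

What comes out? One molecule becomes two, and no atom carries a formal charge on either side. The new C5-O2 bond gives peracetic acid, `C[C:5](=O)[O:2]O`: the acetyl group now stands on O2, and O2 keeps its outer oxygen. The new double bond gives ethanimine, `[H]/[N:1]=[CH:9]\C`: N1 keeps its hydrogen, C9 keeps its hydrogen and its methyl group, and the stereocentre at C9 is gone.

Which atoms take part in the change? There are four of them: N1, C5, O2 and C9. At the saddle point these reacting atoms form a ring of four atoms.

On geometries from B3LYP-D3(BJ)/def2-SVP throughout: electronic energies in the gas phase, with barriers from the minimum at the reactant end of the path. From B3LYP/def2-SVP to B3LYP-D3(BJ)/def2-SVP this step's barrier goes from 55.6 kcal/mol to 55.1 kcal/mol: by -0.5 kcal/mol. The class's own record, 143 steps computed alike: a median move of -0.3 kcal/mol, eight of ten from -1.0 kcal/mol to +0.3 kcal/mol: this step lies inside that span. The class's median move, -0.3 kcal/mol, is small: what counts on a next step of this class computed alike is the allowance: the barrier at B3LYP/def2-SVP with the median added came within 0.7 kcal/mol of the barrier at B3LYP-D3(BJ)/def2-SVP in eight of ten or more of these steps. This step's own sum, 55.3 kcal/mol, misses its barrier at B3LYP-D3(BJ)/def2-SVP by 0.2 kcal/mol: within the allowance; with nothing added the two barriers lie 0.5 kcal/mol apart; this step is itself among the 143 steps counted.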